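Start with what the two molecules carry. The imine `[H]/N=[CH:9]\C` has a methyl group and a hydrogen, H9, on its imine carbon C9, and that carbon is double-bonded to an unsubstituted nitrogen. Its partner `[CH2:1]=[C:4]=[C:7]=N` is a chain of cumulated double bonds: a methylene end C1, a central carbon C4, then C7, which is double-bonded to a terminal nitrogen. With labels the step reads `[H]/N=[CH:9]\C.N=[C:7]=[C:4]=[CH2:1]>>[H]/N=[C:7]1/[CH:4](/[C:9](C)=N/[H])[CH2:1]1`.

The product `[H]/N=[C:9](\C)[CH:4]1[CH2:1]/[C:7]1=N\[H]` is a three-membered carbon ring made of C1, C4 and C7. C7 keeps its double bond to nitrogen outside the ring, and C4 now bears both the former H9 and the imine carbon C9 with its methyl group. Reading the two sides against each other, C1-C7 forms and closes the ring. C9-H9 breaks, H9-C4 forms, and C9-C4 forms, so the imine carbon and its hydrogen both end up on the central carbon. C1-C4 drops to a single bond, and C7-C4 drops to a single bond as well. That is three bonds made and one broken in one step, with a hydrogen changing place between two carbons while a small ring closes.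

A chemist looking at this scheme wants one figure. How high is the barrier for such a reorganisation? And how far does that figure depend on the level chosen to evaluate it? The saddle point and the minima on both sides were optimised at B3LYP-D3(BJ)/def2-SVP, and every other level was applied as a single point to those structures. As for conventions, energies are given in electronic energy at B3LYP-D3(BJ)/def2-SVP in the gas phase, unless something else is named, and a barrier is counted from the separated molecules.

For the climb from imine and cumulene to the saddle point, keeping the structures of the saddle point and of the minima on both sides as B3LYP-D3(BJ)/def2-SVP gave them, the barrier in electronic energy above the separated molecules in the gas phase is 55.9 kcal/mol at B3LYP-D3(BJ)/def2-SVP, 61.1 kcal/mol at B3LYP/def2-SVP, 60.8 kcal/mol at M06-2X/def2-TZVP and 61.8 kcal/mol at ωB97M-V/def2-TZVP.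

Now the same levels set against the one that supplied the structures. Taking the dispersion correction by itself, at B3LYP-D3(BJ)/def2-SVP, in electronic energy, the D3(BJ) dispersion term lowers the barrier, counted from the separated molecules, by 5.2 kcal/mol. Next comes the change of both functional and basis set: going from B3LYP-D3(BJ)/def2-SVP to M06-2X/def2-TZVP//B3LYP-D3(BJ)/def2-SVP, in electronic energy in the gas phase, raises the barrier, counted from the separated molecules, by 4.8 kcal/mol. For the remaining level, going from B3LYP-D3(BJ)/def2-SVP to ωB97M-V/def2-TZVP//B3LYP-D3(BJ)/def2-SVP, in electronic energy in the gas phase, raises the barrier, counted from the separated molecules, by 5.8 kcal/mol.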